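`C/[N:7]=[N+:3](\C)[N-:2]C(=O)C(F)(F)F.C[CH:6]=[CH2:4]>>C[N:7]1[N:3](C)[N:2](C(=O)C(F)(F)F)[CH2:4][C@@H:6]1C`

`C/[N:7]=[N+:3](\C)[N-:2]C(=O)C(F)(F)F.C1CC1[CH:6]=[CH2:4]>>C[N:7]1[N:3](C)[N:2](C(=O)C(F)(F)F)[CH2:4][C@@H:6]1C1CC1`

As drawn, from left to right, either reaction is a 1,3-dipolar cycloaddition of an azimine to an alkene.

The single change between the two structures is the group on C6 of the alkene. The methyl member has a methyl group there, and its alkene is propene; the cyclopropyl member has a cyclopropyl group, joined through one ring carbon, and its alkene is vinylcyclopropane. The other reactant is the same molecule in both members: an open chain of three nitrogen atoms, N7, N3 and N2. N7 carries a methyl group and is double-bonded to N3. N3 carries a second methyl group and the formal positive charge. N2 carries the formal negative charge and a trifluoroacetyl group. In the alkene, C6 is the substituted end of the double bond and C4 is the methylene end. In both members two bonds form, N7-C6 and N2-C4, and no bond breaks. N7-N3 drops to a single bond, and C6-C4 drops to a single bond. The varied group thus stands directly on C6, an atom that gains a bond. Each product is a triazolidine, a saturated ring of five atoms with three nitrogens in a row and two carbons, and it has no formal charges. In that ring, N7 is bonded to N3 and C6, and N2 is bonded to N3 and C4. The methyl groups remain on N7 and N3, the trifluoroacetyl group remains on N2, and C6 holds the varied group in the configuration drawn.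

The zero of both barriers is the separated molecules; which barrier is the lower is said only for gaps over 1.0 kcal/mol; the geometries come from B3LYP-D3(BJ)/def2-SVP for both levels; the barriers are told in electronic energy, in the gas phase. The methyl member's barrier stands at 3.8 kcal/mol and the cyclopropyl member's at 2.4 kcal/mol at B3LYP-D3(BJ)/def2-SVP, a gap of 1.4 kcal/mol with the cyclopropyl member as the lower. At B3LYP-D3(BJ)/def2-TZVP, the methyl member has a barrier of 10.1 kcal/mol and the cyclopropyl member one of 9.4 kcal/mol; with 0.7 kcal/mol between the two, the barriers are too close to call. From B3LYP-D3(BJ)/def2-SVP to B3LYP-D3(BJ)/def2-TZVP the methyl member's barrier moves by +6.3 kcal/mol and the cyclopropyl member's by +7.0 kcal/mol: the gap (the cyclopropyl member's barrier less the methyl member's) goes from -1.4 kcal/mol to -0.7 kcal/mol and so moves by 0.7 kcal/mol. With 189 pairs of 162 reactions of this class counted, 6.3 kcal/mol is the median size of a barrier's move and 0.7 kcal/mol that of a gap's; eight of ten gaps move by 1.3 kcal/mol or less; 117 of the pairs have a gap that is called at B3LYP-D3(BJ)/def2-SVP: at B3LYP-D3(BJ)/def2-TZVP the order is kept in 86 of these, turned round in none and too close to call in 31; this pair is one of those counted. If a further pair of this class is in question, what the gap is at B3LYP-D3(BJ)/def2-SVP serves as the estimate at B3LYP-D3(BJ)/def2-TZVP, and 1.3 kcal/mol is what eight of ten keep within; a barrier by itself moves by 6.3 kcal/mol in the median, at least twice as far as a gap (0.7 kcal/mol); the 1.3 kcal/mol comes from the spread of the gaps' moves and holds nothing of the error of either level. This pair's own move of the gap, 0.7 kcal/mol, lies within the 1.3 kcal/mol of eight in ten; and the order that is called at B3LYP-D3(BJ)/def2-SVP cannot be called at B3LYP-D3(BJ)/def2-TZVP.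

How often such an estimate holds was counted on some computed cases of the class; for further cases it may hold less often.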